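`O=C1C=C(Br)C(=O)[CH:11]=[CH:6]1.FC(F)(F)[C:4](=[O:5])[O:12][OH:2]`
`O=C1C=CC(=O)[CH:10]=[C:8]1Br.FC(F)(F)[C:4](=[O:5])[O:12][OH:2]`

I begin with the bonds. In either path O2 of the peracid goes to a ring double bond, and two carbon-oxygen bonds form. O2-H2 breaks. O2-O12 breaks. H2-O5 forms. C4-O5 drops to a single bond, and C4-O12 rises to a double bond. The acid fragment leaves with its hydrogen on the other oxygen. That part is common to both paths.

The fork lies in the quinone. I write it as `O=C1C=CC(=O)C(Br)=C1`, and the peracid as `[O:5]=[C:4]([O:12][OH:2])C(F)(F)F`. The six-membered ring has two carbon-carbon double bonds. One carries two hydrogens. The other carries bromine on one end.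

Path 1 takes the double bond with two hydrogens. C6-O2 forms, C11-O2 forms, and C6-C11 drops to a single bond. The whole change is `O=C1C=C(Br)C(=O)[CH:11]=[CH:6]1.FC(F)(F)[C:4](=[O:5])[O:12][OH:2]>>O=C1C=C(Br)C(=O)[C@@H:11]2[C@H:6]1[O:2]2.FC(F)(F)[C:4]([OH:5])=[O:12]`. The epoxide is `O=C1C(Br)=CC(=O)[C@@H]2O[C@H]12`.

Path 2 takes the brominated double bond. C8-O2 forms, C10-O2 forms, and C8-C10 drops to a single bond. C8 bears the bromine, C10 a hydrogen. The epoxide is `O=C1C=CC(=O)[C@:8]2(Br)[O:2][C@H:10]12`.

My questions. How evenly do the two new bonds close in each path? Where is the hydrogen while oxygen is being handed over? How high is each barrier?

A word on the measures I use: the bond orders are of Wiberg's kind, in the IAO basis and the charges are IAO charges, at B3LYP-D3(BJ)/def2-SVP.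

I take path 1 now. Both ring carbons carry a hydrogen here. I find that C6-O2 has covered 39% of the way to its product bond order at the transition state of path 1, and C11-O2 has covered 35% of the way to its product bond order. On the pair, C6-O2 and C11-O2 are about equally far along at the transition state of path 1. What about the hydrogen? C6-O2 is further along than H2-O5 at the transition state of path 1, and at the transition state of path 1, O2-H2 is less advanced than O2-O12.

Now path 2. The two carbons differ in what they carry. Here C8-O2 has covered 23% of the way to its product bond order at the transition state of path 2, while C10-O2 has covered 46% of the way to its product bond order. On the hydrogen, at the transition state of path 2, C10-O2 is further along than H2-O5, and at the transition state of path 2, O2-O12 is further along than O2-H2. On the peroxide bond against the brominated end, O2-O12 is further along than C8-O2 at the transition state of path 2.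

Where along the way do the saddle points sit? The computed bond orders say that the transition state is early in both paths.

What do the two share? The two paths are about the same in the share of its change in bond order that H2-O5 has made, the share of its change in bond order that O2-H2 has made, the share of its change in bond order that O2-O12 has made, the charge on H2, the charge on O12 and the charge on O5, all at the transition state.

What differs, besides the two new bonds? I look at the transferred oxygen: the charge on O2 at the transition state of path 1, -0.32 e, is more positive than that at the transition state of path 2, -0.36 e.

Now the energies. The convention: barriers are counted from the separated molecules; unless something else is named they are given in electronic energy, in the gas phase, at ωB97M-V/def2-TZVP//B3LYP-D3(BJ)/def2-SVP.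

How high are the barriers? In the calculation, the barrier in electronic energy above the separated molecules at ωB97M-V/def2-TZVP//B3LYP-D3(BJ)/def2-SVP in the gas phase on path 2, 26.5 kcal/mol, and that on path 1, 27.0 kcal/mol, are about the same. The gap, stated on its own: the barrier in electronic energy above the separated molecules at ωB97M-V/def2-TZVP//B3LYP-D3(BJ)/def2-SVP in the gas phase of path 1 and that of path 2 lie 0.5 kcal/mol apart, which counts as about the same.

And the products? For these, the reaction energy in electronic energy between the separate, relaxed molecules of the two sides at ωB97M-V/def2-TZVP//B3LYP-D3(BJ)/def2-SVP in the gas phase on path 2, -46.8 kcal/mol, and that on path 1, -47.1 kcal/mol, are about the same.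

I also look at the level of the geometries, where the barrier in electronic energy above the separated molecules at B3LYP-D3(BJ)/def2-SVP in the gas phase on path 1, 15.3 kcal/mol, is higher than that on path 2, 13.5 kcal/mol.

The verdict: path 2 and path 1 lie too close to name a winner.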